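Come with me to the reactant end of the path, where the atoms stand as drawn on the left side of this reaction: `Fc1ccccc1[CH2:7][C:5](=[O:9])[N-:2][Br:4]>>Fc1ccccc1[CH2:7][N:2]=[C:5]=[O:9].[Br-:4]`. As drawn, from left to right, this step is a Hofmann rearrangement of an N-haloamide anion to an isocyanate and a halide ion.

Let us read the left side atom by atom, and you can follow with your pencil. The ring is a benzene ring of six carbons with one fluorine on it. The carbon next to the one bearing fluorine carries the methylene carbon C7. C7 is bonded to the carbonyl carbon C5, and C5 holds O9 by a double bond. C5 is also bonded to N2, which carries the formal negative charge and the bromine atom Br4. You can trace one chain here: ring, C7, C5, N2, Br4.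

Now go to the right side, where you find two species. One is the bromide ion, Br4 on its own with the negative charge. The other has C7 bonded to N2, N2 bonded to C5, and C5 bonded to O9, and the benzene ring is unchanged. Compare the two sides and you can write the list yourself: C7-N2 forms, C7-C5 breaks, N2-Br4 breaks. That makes one bond formed and two broken. C5-N2 rises to a double bond.

Two conventions apply to all that comes next. The level is B3LYP-D3(BJ)/ma-def2-SVP (with p functions on hydrogen) in a conductor-like polarizable continuum model of water and the energies are given in electronic energy, unless something else is named; a barrier is counted from the minimum at the reactant end of the path; the geometries were optimised in that medium too. The bond orders are of Wiberg's kind, in the IAO basis.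

Keep your eye on C7, N2 and Br4 now, and on C5 as well. At 2% of the stretch of the path in which the bonds change the electronic energy at B3LYP-D3(BJ)/ma-def2-SVP (with p functions on hydrogen) in a conductor-like polarizable continuum model of water is 5.6 kcal/mol above the minimum at the reactant end of the path, with C7-N2 at 2.34 Å (bond order 0.04), C7-C5 at 1.59 Å (0.86), N2-Br4 at 2.15 Å (0.83).

Where on that stretch does the transition state lie? The transition state lies at 40% of the stretch of the path in which the bonds change. And how high does it stand? The climb comes out as a barrier of 15.7 kcal/mol in electronic energy above the minimum at the reactant end of the path at B3LYP-D3(BJ)/ma-def2-SVP (with p functions on hydrogen) in a conductor-like polarizable continuum model of water. Beside that value stands a barrier of 20.0 kcal/mol in electronic energy above the minimum at the reactant end of the path at ωB97M-V/def2-TZVP//B3LYP-D3(BJ)/ma-def2-SVP (with p functions on hydrogen) in a conductor-like polarizable continuum model of water. How far have the bond changes come at that saddle point? Judged by how far the bond changes have come at the transition state, 45% on average (under 40% early, over 60% late), the transition state is central; the per cent of the stretch says where it lies on the way, which is another measure.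

Two of the three drawn changes sit on N2: N2-Br4 and C7-N2. Do these two bonds change together or one after the other? Along the path C7-N2 lags behind N2-Br4. Along the path the bonds change in one stage. Where does each of the three drawn bonds reach the middle of its change? N2-Br4 reaches half of its change at 33% of the stretch of the path in which the bonds change; C7-C5 reaches half of its change at 43% of that stretch; C7-N2 reaches half of its change at 59% of that stretch.

Now take the descent, with your eye once more on C7, C5, N2 and Br4. At 97% of the stretch of the path in which the bonds change the electronic energy at B3LYP-D3(BJ)/ma-def2-SVP (with p functions on hydrogen) in a conductor-like polarizable continuum model of water is 21.5 kcal/mol below the minimum at the reactant end of the path, with C7-N2 at 1.52 Å (bond order 0.87), C7-C5 at 2.16 Å (0.05), N2-Br4 at 3.19 Å (0.01). At 97% of that stretch the path is not yet at its end: the energy there lies 18.8 kcal/mol above the minimum at the product end of the path. For the whole step, the calculation arrives at a reaction energy in electronic energy between the minima at the two ends of the path at B3LYP-D3(BJ)/ma-def2-SVP (with p functions on hydrogen) in a conductor-like polarizable continuum model of water that comes to -40.3 kcal/mol.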